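The bonds that have to be made, in the labels of `O=[C:3]=[CH:2]Br.O=[C:6]=[CH:7]C(F)(F)F>>O=[C:3]1[C@@H:2](Br)[C:6](=O)[C@H:7]1C(F)(F)F`, are C2-C6 and C3-C7. The step drawn here, read from left to right, is a [2+2] cycloaddition of two ketenes to a cyclobutane-1,3-dione. One ketene, `O=[C:3]=[CH:2]Br`, is bromoketene: C3 is its central carbon, doubly bonded to oxygen and to C2, and C2 bears a bromine and a hydrogen. The other ketene, `O=[C:6]=[CH:7]C(F)(F)F`, has C6 as its central carbon, doubly bonded to oxygen and to C7, and C7 bears a trifluoromethyl group and a hydrogen. C2-C6 links the bromine-bearing carbon to the central carbon of the partner ketene, and C3-C7 links the carbon with the trifluoromethyl group to the central carbon of bromoketene. C2-C3 drops to a single bond, and C7-C6 drops to a single bond. The product, `O=[C:6]1[C@H:2](Br)[C:3](=O)[C@@H:7]1C(F)(F)F`, is a four-membered ring of C3, C2, C6 and C7, in which the carbonyl carbons C3 and C6 stand opposite each other. Its drawing specifies the configuration at C2 and at C7. Barriers are heights above the separated molecules; the level is B3LYP-D3(BJ)/def2-SVP throughout, and the kind of energy is electronic; a solvent model enters by single points alone, on the geometries optimised in the gas phase. From the gas phase to a conductor-like polarizable continuum model of toluene this step's barrier goes from 12.8 kcal/mol to 9.8 kcal/mol; that makes a shift of -3.0 kcal/mol. Looking at all 51 counted steps of this class, the same change of medium shifts the barrier by -2.5 kcal/mol in the median, and by -3.5 kcal/mol to -1.7 kcal/mol in eight of ten; this step, itself not counted, lies within that span. Turning to a further step of this class, take 2.5 kcal/mol off the value in the gas phase, and the result estimates that step's barrier in the conductor-like model of toluene; the margin that goes with the estimate is 1.0 kcal/mol, the span's greatest distance from the median; the margin tells how well the one medium's barrier can stand in for the other's, nothing on the continuum model's accuracy. Taking this step as the case, 12.8 kcal/mol less 2.5 kcal/mol is 10.3 kcal/mol, beside 9.8 kcal/mol computed in the conductor-like model of toluene, and that leaves 0.5 kcal/mol, inside the margin; had nothing been taken off, 3.0 kcal/mol would lie between the two.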